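The reactant side is one molecule, `C[C:3](=O)[NH:2][C@@H:5](C)[O:9]O`: an acetamide whose nitrogen is joined to a carbon that also carries a methyl group, a hydrogen and a hydroperoxy group. The product side holds two molecules, the imine `[H]/[N:2]=[CH:5]\C` and the peracid `C[C:3](=O)[O:9]O`. Read from the drawing, C3-O9 forms, while N2-C3 breaks and C5-O9 breaks. In the calculation the product end of the path is one complex in which the product molecules lie side by side.

Reactant end of the path, transition state, product end: in that order, the labelled atoms' IAO charges, at B3LYP-D3(BJ)/def2-SVP, in e: C3 0.44, 0.47, 0.53; N2 -0.33, -0.25, -0.43; C5 0.19, 0.15, 0.07; O9 -0.24, -0.36, -0.16.

O9 is the inner oxygen of the hydroperoxy group, bonded to the stereocentre on the reactant side and to the acetyl carbon on the product side; of the three places it is at the transition state that O9 is most negative: by 0.12 e against the reactant end of the path, by 0.20 e against the product end.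

Bond by bond, the Wiberg order (IAO basis, at B3LYP-D3(BJ)/def2-SVP) at the reactant end of the path, the transition state, the product end: C3-O9 0.01, 0.44, 1.09; N2-C3 1.25, 0.82, 0.00; C5-O9 0.97, 0.26, 0.00; C5-N2 0.95, 1.52, 1.97.

C5-O9 ties the hydroperoxy group to the stereocentre, and N2-C3 is the amide link between nitrogen and the acetyl carbon; at the transition state C5-O9, which breaks, has gone through 73% of its change in bond order, the most among the bonds that form or break, and N2-C3, which breaks, through 35%, the least.

Over the bonds that form or break (C3-O9, N2-C3 and C5-O9), and not over those that only change their order, the synchronicity at the transition state comes to 0.76; at 1 all of them would have gone through the same share of their change in bond order.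

The four reacting atoms, nitrogen, acetyl carbon, stereocentre and hydroperoxy oxygen, make up a ring of four atoms at the saddle point.

The transition state has a single imaginary frequency of 244i cm-1; of the stretching of the three forming and breaking bonds in that mode C3-O9 makes up the largest share, 69%.

Reactant end of the path, transition state, product end: in that order, the sum of the Wiberg orders of the changing bonds that end at one atom: O9 (C3-O9 and C5-O9): 0.98, 0.70, 1.09, the transition state's the lowest of the three.

Lowest at the transition state, by 0.10 or more against both ends, in 95, neither lowest nor highest by that much in 5, highest in 0: that is how the sum of the orders of an atom's changing bonds stands in every 100 labelled atoms, in the steps computed for this set as this one was, that have two or more such bonds and are more negative at the transition state than at either end of the path; O9 is among the 95 with the lowest sum at the transition state.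

For the passage of the acetyl group from the nitrogen to the hydroperoxy oxygen the calculation gives a barrier of 57.3 kcal/mol in electronic energy above the minimum at the reactant end of the path at ωB97M-V/def2-TZVP//B3LYP-D3(BJ)/def2-SVP in the gas phase.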